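The starting structure `C[C@@H:5]1[CH2:2][C:9](=O)[O:1]1` is a four-membered ring made of O1, C5, C2 and C9. C5 carries a methyl group and is bonded to the ring oxygen O1. C2 is a methylene carbon that sits between C5 and C9. C9 is the carbonyl carbon of the ring ester, bonded to O1 on one side and to C2 on the other. A ring of four atoms can be cut into two pieces of two atoms in two ways, and each way removes one pair of opposite ring bonds.

In the loss of carbon dioxide, `C[C@@H:5]1[CH2:2][C:9](=O)[O:1]1>>C[CH:5]=[CH2:2].O=[C:9]=[O:1]`, C2-C9 breaks and C5-O1 breaks. C2-C5 rises to a double bond and O1-C9 rises to a double bond, which leaves `C=CC` and `O=C=O`. In the loss of a ketene, `C[C@H:5]1[CH2:2][C:9](=O)[O:1]1>>C[CH:5]=[O:1].O=[C:9]=[CH2:2]`, C2-C5 breaks and O1-C9 breaks. C2-C9 rises to a double bond and C5-O1 rises to a double bond, which leaves `CC=O` and `C=C=O`. The starting structures drawn for the two paths are mirror images, but either enantiomer can take either path.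

From the structures alone, the forecaster reasoned that each transition state should feel part of the stability of its products. It reasoned that carbon dioxide is a very stable fragment and that its formation should pull the decarboxylation along. The ketene fragment was thought to be reactive and poorly stabilised, so the transition state leading to it should lie at greater energy. The forecaster argued that the methyl group on C5 would support positive character developing at that carbon as the ring oxygen departs. It thought that the carbon-carbon cleavage of the other route would have no such help. The forecaster expected that the loss of carbon dioxide would be the path with the smaller barrier, by a clear margin.

A convention for the energies comes first: what follows is electronic energy at ωB97M-V/def2-TZVP on geometries from B3LYP-D3(BJ)/def2-SVP in the gas phase wherever nothing else is named, with each barrier counted from the reactant at its lowest located minimum. On the order of the two barriers, the blind forecast that the loss of carbon dioxide path would have the lower barrier holds: the barrier in electronic energy above the reactant at its lowest located minimum at ωB97M-V/def2-TZVP//B3LYP-D3(BJ)/def2-SVP in the gas phase on the loss of a ketene path, 56.8 kcal/mol, is higher than that on the loss of carbon dioxide path, 41.3 kcal/mol. The blind forecast of 15.0 kcal/mol for the gap by which the loss of carbon dioxide path would lie below the other, both barriers taken in electronic energy above the reactant at its lowest located minimum at ωB97M-V/def2-TZVP//B3LYP-D3(BJ)/def2-SVP in the gas phase, came out 0.5 kcal/mol too small, which counts as a hit. Set side by side, the barrier in electronic energy above the reactant at its lowest located minimum at ωB97M-V/def2-TZVP//B3LYP-D3(BJ)/def2-SVP in the gas phase of the loss of carbon dioxide path lies 15.5 kcal/mol below that of the loss of a ketene path. In the calculation, the loss of carbon dioxide path is favoured over the loss of a ketene path, of the paths computed. For the two product sides, the reaction energy in electronic energy between the separate, relaxed molecules of the two sides at ωB97M-V/def2-TZVP//B3LYP-D3(BJ)/def2-SVP in the gas phase on the loss of a ketene path, 31.4 kcal/mol, is higher than that on the loss of carbon dioxide path, -6.8 kcal/mol.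

What sets the two saddle points apart is a matter of bond orders and charges, and here bond orders are Wiberg bond orders in the IAO basis and charges are IAO charges, at B3LYP-D3(BJ)/def2-SVP. As to position along the path, the transition state is central in both paths. Within the decarboxylation, C5-O1 has covered 77% of the way to its product bond order at the transition state of the loss of carbon dioxide path, while C2-C9 has covered 42% of the way to its product bond order. At the transition state of the loss of carbon dioxide path, C5-O1 is further along than C2-C9. In the other cleavage, C2-C5 has covered 65% of the way to its product bond order at the transition state of the loss of a ketene path, and O1-C9 has covered 52% of the way to its product bond order.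

The four ring atoms can then be taken one at a time. At the methyl-bearing carbon, the charge on C5 at the transition state of the loss of carbon dioxide path, 0.12 e, is more negative than that at the transition state of the loss of a ketene path, 0.24 e. At the ring oxygen, the charge on O1 at the transition state of the loss of a ketene path, -0.37 e, is more positive than that at the transition state of the loss of carbon dioxide path, -0.52 e. At the carbonyl carbon, the charge on C9 at the transition state of the loss of a ketene path, 0.46 e, is more negative than that at the transition state of the loss of carbon dioxide path, 0.58 e. The methylene carbon is left, and the optimised saddle points carry -0.39 e on C2 at the transition state of the loss of carbon dioxide path and -0.48 e on C2 at the transition state of the loss of a ketene path. Which charge on C2 goes with which barrier in this pair? In this pair the lower barrier in electronic energy above the reactant at its lowest located minimum at ωB97M-V/def2-TZVP//B3LYP-D3(BJ)/def2-SVP in the gas phase goes with the less negative charge on C2 at the transition state.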